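`[CH2:1]=[N+:4]=[N-:2].O=[N+]([O-])c1ccc(C[C:6]#[CH:7])cc1`

Five atoms form the ring I care about: C1, N4, N2, C7 and C6. I write the step down so that I can read it: `[CH2:1]=[N+:4]=[N-:2].O=[N+]([O-])c1ccc(C[C:6]#[CH:7])cc1>>O=[N+]([O-])c1ccc(C[C:6]2=[CH:7][N:2]=[N:4][CH2:1]2)cc1`.

The step drawn here, read from left to right, is a 1,3-dipolar cycloaddition of a diazo compound to an alkyne.

I take the left side apart. One molecule is `[CH2:1]=[N+:4]=[N-:2]`. It is a chain of three heavy atoms. C1 is the methylene end. N4 is the middle nitrogen and carries the plus charge. N2 is the outer nitrogen and carries the minus charge.

The other molecule is `O=[N+]([O-])c1ccc(C[C:6]#[CH:7])cc1`. C7 is the terminal alkyne carbon and carries one hydrogen. C6 is the inner alkyne carbon. It carries a methylene link to a benzene ring, and the nitro group stands on the opposite position of that ring.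

Now the right side: `O=[N+]([O-])c1ccc(C[C:6]2=[CH:7][N:2]=[N:4][CH2:1]2)cc1`. This molecule holds a new ring of five atoms. I read off the connections. C1 is bonded to C6 and N2 is bonded to C7. So two bonds form, C1-C6 and N2-C7. Each end of the diazo chain has met one end of the alkyne. C1-N4 drops to a single bond. C6-C7 is triple on the left and double on the right. N4-N2 is drawn double on both sides. The benzene ring and the nitro group stay as drawn.

That settles the structures. I fix my terms for the numbers. Read every energy as electronic energy at B3LYP-D3(BJ)/def2-SVP in the gas phase unless the sentence names something else, and every barrier as measured from the complex of the two partners. The bond orders are of Wiberg's kind, in the IAO basis.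

I begin the walk along the path. The pairs to look at are C1 with C6 and N2 with C7. 3% of the way along the stretch of the path in which the bonds change the electronic energy at B3LYP-D3(BJ)/def2-SVP in the gas phase lies 10.1 kcal/mol above the complex of the two partners; C1-C6 measures 2.62 Å (bond order 0.07), N2-C7 measures 2.59 Å (0.06).

Where along the making of C1-C6 and N2-C7 does the transition state lie? The transition state lies at 32% of the stretch of the path in which the bonds change.

How high is the transition state that joins C1 to C6 and N2 to C7? The calculation puts it at a barrier of 18.4 kcal/mol at B3LYP-D3(BJ)/def2-SVP in the gas phase, in electronic energy, above the complex of the two partners. Beside it, for the same saddle point on C1-C6 and N2-C7, stands a barrier of 20.7 kcal/mol at ωB97M-V/def2-TZVP//B3LYP-D3(BJ)/def2-SVP in the gas phase, in electronic energy, above the complex of the two partners.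

How far have the changes around the ring of C1, N4, N2, C7 and C6 come at the transition state? Judged by how far the bond changes have come at the transition state, 27% on average (under 40% early, over 60% late), the transition state is early; the per cent of the stretch says where it lies on the way, which is another measure.

Along the path the bonds change in one stage.

I go back to the pairs C1 with C6 and N2 with C7 at a second point. 77% of the way along the stretch of the path in which the bonds change the electronic energy at B3LYP-D3(BJ)/def2-SVP in the gas phase lies 20.0 kcal/mol below the complex of the two partners; C1-C6 measures 1.63 Å (bond order 0.93), N2-C7 measures 1.88 Å (0.80). At 77% of that stretch the path is not yet at its end: the energy there lies 29.2 kcal/mol above the minimum at the product end of the path. The calculation gives a reaction energy of -49.2 kcal/mol at B3LYP-D3(BJ)/def2-SVP in the gas phase, in electronic energy, between the minima at the two ends of the path.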